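Exam question: what is the barrier of this step, and how does the number depend on the kind of energy quoted and on the point from which it is counted?

The step as drawn is `c1coc([C:7]2=[CH:5][C@H:4]3O[C@@H:3]2[CH:6]=[CH:1]3)c1>>[CH:1]#[CH:6].c1coc(-[c:7]2[cH:3]o[cH:4][cH:5]2)c1`. A furan ring sits on C7, and C7 is bonded to the bridgehead C3. The double-bond partner of C7 is C5, which is bonded to the other bridgehead, C4. One oxygen atom bridges C3 and C4. The remaining side of the bicycle is the pair C6 and C1, each with one hydrogen, with C6 bonded to C3 and C1 bonded to C4. C3-C6 and C4-C1 break. C1-C6 becomes the triple bond of the alkyne. C3-C7 and C5-C4 rise to double bonds, and C7-C5 drops to a single bond. The oxygen-bridged ring becomes a furan that carries the original furan ring at C7.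

As drawn, from left to right, this step is a retro-Diels-Alder loss of an alkyne from a 7-oxanorbornadiene to a furan.

How high is the saddle point of this step? Does that number change when vibrations, heat and the standard state enter? From which minimum is it counted? Where does the step end in energy?

Unless something else is named, an energy here is an electronic energy at ωB97M-V/def2-TZVP on geometries from B3LYP-D3(BJ)/def2-SVP in the gas phase, and a barrier is counted from the reactant at its lowest located minimum. On that footing the calculation finds a 42.7 kcal/mol barrier in electronic energy above the reactant at its lowest located minimum at ωB97M-V/def2-TZVP//B3LYP-D3(BJ)/def2-SVP in the gas phase.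

Zero-point energy is the vibrational energy that a molecule keeps in its vibrational ground state. Once it is included, the step has a 39.4 kcal/mol barrier in electronic energy with zero-point energy above the reactant at its lowest located minimum at ωB97M-V/def2-TZVP//B3LYP-D3(BJ)/def2-SVP in the gas phase. With enthalpy, the step shows a 40.0 kcal/mol barrier in enthalpy above the reactant at its lowest located minimum at ωB97M-V/def2-TZVP//B3LYP-D3(BJ)/def2-SVP in the gas phase. Next in line is a 38.6 kcal/mol barrier in free energy (harmonic, 1 atm) above the reactant at its lowest located minimum at ωB97M-V/def2-TZVP//B3LYP-D3(BJ)/def2-SVP in the gas phase. The treatment of the low modes is the next setting, and it brings a 38.8 kcal/mol barrier in free energy (low modes after Grimme, 1 atm) above the reactant at its lowest located minimum at ωB97M-V/def2-TZVP//B3LYP-D3(BJ)/def2-SVP in the gas phase. The standard state comes at the end of this series. The harmonic treatment carries a 38.6 kcal/mol barrier in free energy (harmonic, 1 M) above the reactant at its lowest located minimum at ωB97M-V/def2-TZVP//B3LYP-D3(BJ)/def2-SVP in the gas phase. The other treatment of the low modes carries a 38.8 kcal/mol barrier in free energy (low modes after Grimme, 1 M) above the reactant at its lowest located minimum at ωB97M-V/def2-TZVP//B3LYP-D3(BJ)/def2-SVP in the gas phase.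

Now the starting point of the count. The path has a starting point of its own, the minimum at its reactant end. Counted from there, the step has a 41.7 kcal/mol barrier in electronic energy above the minimum at the reactant end of the path at ωB97M-V/def2-TZVP//B3LYP-D3(BJ)/def2-SVP in the gas phase.

The path ends with an 11.2 kcal/mol reaction energy in electronic energy between the minima at the two ends of the path at B3LYP-D3(BJ)/def2-SVP in the gas phase. The same path carries a 13.8 kcal/mol reaction energy in electronic energy between the minima at the two ends of the path at ωB97M-V/def2-TZVP//B3LYP-D3(BJ)/def2-SVP in the gas phase.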